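`C=C/[CH:3]=[N+:7](/C)[O-:5].C[C:2]#[CH:4]>>C=C[C@@H:3]1[N:7](C)[O:5][C:2](C)=[CH:4]1`

`C/[N+:7]([O-:5])=[CH:3]/C1CC1.C[C:2]#[CH:4]>>C[N:7]1[O:5][C:2](C)=[CH:4][C@H:3]1C1CC1`

Taken from left to right as drawn, the one reaction is a 1,3-dipolar cycloaddition of a nitrone to an alkyne and so is the other.

Note to self, shared part of the drawing: the vinyl member and the cyclopropyl member start from the same alkyne, with a methyl group on C2 and a hydrogen on C4, and each has a nitrone as its other molecule. In that nitrone, C3 is double-bonded to N7, and N7 carries a methyl group and O5. Formal charges on the left: plus on N7, minus on O5. The right-hand side of each reaction is a single neutral molecule with a five-membered ring, running C3, N7, O5, C2, C4 and back to C3; both formal charges are gone there.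

Two bonds are new on the right: C3-C4 forms, and O5-C2 forms. These close the ring. C3-N7 drops to a single bond. C4-C2, triple on the left, is double on the right. No bond between two atoms is lost outright.

The one change between the members is the group on C3: a vinyl group in the vinyl member, a cyclopropyl group in the cyclopropyl member. On the left it sits directly on the nitrone carbon C3. On the right it sits on that same atom, now a ring carbon bonded to N7 and C4. So on both sides the group stands on an atom whose bonds change.

The four reaction energies are electronic energies, computed at B3LYP-D3(BJ)/def2-SVP; right-hand side less left-hand side, taken between the separate, relaxed molecules of the two sides: that is either member's reaction energy; in the solvent model no structure is relaxed again: reactants and products stand as optimised in the gas phase; lower means further towards the negative; at 1.0 kcal/mol or less apart, two reaction energies are too close to call.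

In the gas phase the vinyl member shows a reaction energy of -43.1 kcal/mol, the cyclopropyl member one of -49.8 kcal/mol; the cyclopropyl member's reaction energy is the lower of the two, by 6.7 kcal/mol.

The vinyl member has a reaction energy of -37.3 kcal/mol in a conductor-like polarizable continuum model of acetonitrile, the cyclopropyl member one of -42.9 kcal/mol; the cyclopropyl member's reaction energy is the lower of the two, by 5.6 kcal/mol.

The difference, the cyclopropyl member's reaction energy less the vinyl member's, is what a formal exchange would cost or give: the cyclopropyl member's reaction forwards together with the vinyl member's backwards.

The vinyl member's reaction energy shifts by +5.8 kcal/mol between the gas phase and the conductor-like model of acetonitrile; the cyclopropyl member's shifts by +6.9 kcal/mol; the difference reads -6.7 kcal/mol in the gas phase and -5.6 kcal/mol in the conductor-like model of acetonitrile and so changes by 1.1 kcal/mol.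

For this class the count runs over 301 pairs, which draw on 307 reactions: the median shift of a reaction energy is 5.4 kcal/mol in size, the median change of a difference 0.4 kcal/mol; eight in ten differences change by 1.0 kcal/mol or less; for the 193 pairs that can be ranked in the gas phase, the ranking in the conductor-like model of acetonitrile is the same in 174, reversed in none and too close to call in 19; this pair was itself counted.

Given a further pair from this class, the difference in the gas phase is kept as the estimate in the conductor-like model of acetonitrile, with 1.0 kcal/mol either way covering eight cases out of ten; in 174 of the 193 ranked pairs the lower member stays the same; single reaction energies are shifted at least twice as much, 5.4 kcal/mol against 0.4 kcal/mol in the median; agreement between the two settings is counted; the accuracy of the continuum model is a separate matter.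

Held against that rule, this pair's difference changes by 1.1 kcal/mol, outside the rule's 1.0 kcal/mol; and the cyclopropyl member keeps the lower reaction energy from the gas phase to the conductor-like model of acetonitrile.

How often such an estimate holds was counted on some computed cases of the class; for further cases it may hold less often.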